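Here is the step, and you start by reading off which groups sit on or next to the reacting atoms: `C[c:3]1[n:4][n:11][cH:10][n:8][n:1]1.O=C/[CH:6]=[CH:2]/C(F)(F)F>>C[C@@:3]12[N:4]=[N:11][C@@H:10]([N:8]=[N:1]1)[C@@H:6](C=O)[C@@H:2]2C(F)(F)F`. The step drawn here, read from left to right, is a Diels-Alder reaction of an azine with an alkene.

What is the azine, `C[c:3]1[n:4][n:11][cH:10][n:8][n:1]1`? It is a six-membered ring of four nitrogens and two carbons. C3 and C10 stand opposite each other in that ring. C3 carries a methyl group and has N1 and N4 as its ring neighbours; C10 carries a hydrogen and has N8 and N11 as its ring neighbours. What about the partner, `O=C/[CH:6]=[CH:2]/C(F)(F)F`? It is an alkene with a double bond between C2 and C6. C6 carries a hydrogen and a formyl group, C2 carries a hydrogen and a trifluoromethyl group, and the formyl and trifluoromethyl groups are drawn trans across C2-C6.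

What stands on the other side? One molecule, `C[C@:3]12[N:1]=[N:8][C@H:10]([N:11]=[N:4]1)[C@@H:6](C=O)[C@@H:2]2C(F)(F)F`, which is bicyclic. C3 and C10 are its bridgeheads, and three bridges of two atoms each join them: N1 with N8, N4 with N11, and C2 with C6. Which bonds are new? C3-C2 forms, which joins the methyl-bearing ring carbon to the trifluoromethyl-bearing alkene carbon, and C10-C6 forms, which joins the other ring carbon to the formyl-bearing alkene carbon. Which bonds are gone? No pair of atoms loses its link. C2-C6 drops to a single bond, as do C3-N1, C3-N4, N8-C10 and N11-C10, while N1-N8 and N4-N11 each rises to a double bond.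

By reaction energy is meant the difference between the separate, relaxed molecules of the two sides; one set of geometries, optimised at B3LYP-D3(BJ)/def2-SVP, serves both levels; the energies are electronic, in the gas phase. This step's reaction energy is -8.9 kcal/mol at B3LYP/def2-SVP and -19.8 kcal/mol at B3LYP-D3(BJ)/def2-SVP, a shift of -10.9 kcal/mol. Within the class, over 586 counted steps, shifts run from -12.3 kcal/mol to -8.6 kcal/mol in eight cases of ten, with a median of -10.4 kcal/mol; this step, one of those counted, lies inside that span. For a further step in this class, its reaction energy at B3LYP/def2-SVP less 10.4 kcal/mol stands for the one at B3LYP-D3(BJ)/def2-SVP; 1.9 kcal/mol is the margin, that span's farthest reach from its median; the margin tells how well the one level can stand in for the other in this class, not how accurate either is. This step by the rule: -8.9 kcal/mol less 10.4 kcal/mol comes to -19.3 kcal/mol; the calculation at B3LYP-D3(BJ)/def2-SVP has -19.8 kcal/mol; the two values lie 0.5 kcal/mol apart, inside the margin.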